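Which groups sit on or next to the reacting atoms in `Cc1ccc[n:2]c1.C[C:4](=[O:5])[O:9][OH:7]>>Cc1ccc[n+:2]([O-:7])c1.C[C:4]([OH:5])=[O:9]`?

As drawn, from left to right, this step is an oxidation of a pyridine at nitrogen to its N-oxide by a peracid.

What stands left of the arrow? The first molecule, `Cc1ccc[n:2]c1`, is a methylpyridine with a six-membered ring. N2 is its ring nitrogen, bears no hydrogen and has no bond to oxygen, and the methyl group stands on the ring carbon next but one to N2. The second molecule, `C[C:4](=[O:5])[O:9][OH:7]`, is peracetic acid. A methyl group stands on C4, O5 is its carbonyl oxygen, and a chain runs from C4 through O9 and O7 to H7.

What stands right of the arrow? The first product, `Cc1ccc[n+:2]([O-:7])c1`, is the N-oxide of the same methylpyridine, with a formal positive charge on N2 and a formal negative charge on O7. The second product, `C[C:4](=[O:9])[OH:5]`, is acetic acid, whose carbonyl oxygen is O9 and whose hydroxyl oxygen is O5.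

Which bonds are new on the product side? Two bonds form: N2-O7 joins the ring nitrogen to the outer peroxide oxygen, and H7-O5 makes the hydroxyl group.

Which bonds are gone? O7-H7 breaks, and the oxygen-oxygen bond O7-O9 breaks.

What happens at C4? It forms and breaks no bond, but C4-O5 drops to a single bond and O9-C4 rises to a double bond.

Throughout this class two molecules become two others; geometries, harmonic frequencies and energies are all computed at B3LYP-D3(BJ)/def2-SVP in the gas phase; the two reaction energies told here are taken between the separate, relaxed molecules of the two sides, as the product side's energy less the reactant side's. This step's reaction energy: -26.1 kcal/mol in electronic energy, -25.4 kcal/mol with zero-point energy; the correction is +0.7 kcal/mol. Zero-point energy is what vibrations hold even at absolute zero: the correction is the product side's zero-point energy less the reactant side's. Over all 2,071 computed steps in which two molecules become two others, whatever their class, none larger than 23 non-hydrogen atoms, the corrections centre on a median of +1.2 kcal/mol, with four in five between -0.2 kcal/mol and +1.8 kcal/mol; for a similar step of a class not counted here: add 1.2 kcal/mol to its electronic reaction energy; margin 1.4 kcal/mol. A step run backwards has the opposite correction, though, so that estimate holds only for steps like those counted. Counting this class alone, 58 steps give a median correction of +0.6 kcal/mol, four in five between +0.5 kcal/mol and +0.7 kcal/mol; this step lies at the upper end of that range. With the class known, add 0.6 kcal/mol to a further step's electronic reaction energy to get the one with zero-point energy, with a margin of 0.1 kcal/mol (how far that range reaches from its median); the margins told here describe the correction's spread, not the reaction energy's accuracy. On this step, by the count of molecules alone, -26.1 kcal/mol plus 1.2 kcal/mol gives -24.9 kcal/mol, 0.5 kcal/mol from the computed -25.4 kcal/mol: inside the count's margin of 1.4 kcal/mol. With the class's median instead, -26.1 kcal/mol plus 0.6 kcal/mol makes -25.5 kcal/mol, 0.1 kcal/mol away from the computed -25.4 kcal/mol, inside the class's margin of 0.1 kcal/mol; on this step the class's rule is the closer of the two.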